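`C[Se@:9](=[O:4])[C:2](C)(Cc1c(F)c(F)c(F)c(F)c1F)[CH3:6]>>C[Se:9][OH:4].C[C:2](Cc1c(F)c(F)c(F)c(F)c1F)=[CH2:6]`

`COC(=O)C[C:2](C)([CH3:6])[Se@:9](C)=[O:4]>>COC(=O)C[C:2](C)=[CH2:6].C[Se:9][OH:4]`

As drawn, from left to right, either reaction is a selenoxide syn elimination.

One swap separates the two: the pentafluorophenyl member carries a pentafluorophenyl ring exactly where the methoxycarbonyl member carries a methoxycarbonyl group, and everything else in the reactant is the same. Each reactant is a methyl selenoxide: Se9 holds a methyl group, the oxygen O4 and the tertiary carbon C2. Besides Se9, C2 holds three carbons: a plain methyl group, the methyl carbon C6 with its hydrogen H6, and a methylene. The changed group is bonded to that methylene. It sits on no reacting atom but on a neighbour of one: it stands two bonds away from C2, with the methylene between them.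

The bond changes are the same in both reactions. One bond forms and two break: H6-O4 forms, H6-C6 breaks, and C2-Se9 breaks. C6-C2 rises to a double bond, and Se9-O4 drops to a single bond. H6 thus passes from C6 to O4, and selenium leaves carbon.

Each reaction gives two molecules. One is common to both: methaneselenenic acid, `C[Se:9][OH:4]`, in which Se9 keeps its methyl group and O4, and O4 now carries the former H6. The other is an alkene with C6 as its terminal methylene: `[CH2:6]=[C:2](C)Cc1c(F)c(F)c(F)c(F)c1F` from the pentafluorophenyl member and `[CH2:6]=[C:2](C)CC(=O)OC` from the methoxycarbonyl member. In each alkene, the changed group stays on its methylene, attached to C2.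

The level and the medium stay the same throughout: B3LYP-D3(BJ)/def2-SVP, in the gas phase; the two barriers have the same kind of zero: the reactant at its lowest located minimum; two barriers that lie 1.0 kcal/mol or less apart count as too close to call; both kinds of energy rest on the geometries computed at B3LYP-D3(BJ)/def2-SVP, and the harmonic frequencies are computed there too; for the free energies every molecule counts as an ideal gas at 1 atm and 298.15 K.

In electronic energy one finds a barrier of 18.4 kcal/mol for the pentafluorophenyl member and of 16.6 kcal/mol for the methoxycarbonyl member; between the two lies a gap of 1.8 kcal/mol, the methoxycarbonyl member being the lower.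

The barriers in free energy are 14.5 kcal/mol for the pentafluorophenyl member and 12.9 kcal/mol for the methoxycarbonyl member, a gap of 1.6 kcal/mol with the methoxycarbonyl member as the lower.

Going from electronic energy to free energy, the barrier of the pentafluorophenyl member moves by -3.9 kcal/mol, that of the methoxycarbonyl member by -3.7 kcal/mol; the methoxycarbonyl member's barrier less the pentafluorophenyl member's makes a gap of -1.8 kcal/mol before the change and of -1.6 kcal/mol after, a move of 0.2 kcal/mol.

Among 76 counted pairs that 74 reactions of the class form, the median size of a barrier's move is 3.9 kcal/mol, that of a gap's move 0.4 kcal/mol; 0.9 kcal/mol or less is the move of eight gaps in ten; of the 50 pairs whose gap is called in electronic energy, the order in free energy is the same in 40, the reverse in 1 and too close to call in 9; this pair is among those counted.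

As for a further pair of this class, the gap in electronic energy carries over to free energy as it is, within 0.9 kcal/mol in eight cases of ten; a barrier by itself moves by 3.9 kcal/mol in the median, at least twice as far as a gap (0.4 kcal/mol); none of these numbers says how accurate the harmonic treatment is.

The gap of this pair moves by 0.2 kcal/mol, which lies within the 0.9 kcal/mol that covers eight cases of ten; the methoxycarbonyl member has the lower barrier in electronic energy and in free energy alike: the order holds.

How often such an estimate holds was counted on some computed cases of the class; for further cases it may hold less often.

Outside that comparison, on the same geometries, the more reliable ωB97M-V/def2-TZVP gives electronic barriers of 25.6 kcal/mol for the pentafluorophenyl member and 24.4 kcal/mol for the methoxycarbonyl member.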